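`Br[C:1]#[N+:7][O-:9].CC(C)(C)C(=O)[CH:4]=[CH2:6]`

Five atoms carry the change: C1, N7 and O9 of `Br[C:1]#[N+:7][O-:9]`, and C4 and C6 of `CC(C)(C)C(=O)[CH:4]=[CH2:6]`. At the saddle point these reacting atoms form a ring of five, with the ketone's carbonyl group turned s-cis to the reacting C6-C4 double bond.

What has to happen for the product `CC(C)(C)C(=O)[C@@H:4]1[O:9][N:7]=[C:1](Br)[CH2:6]1` to appear? C1-C6 forms, and O9-C4 forms. C1-N7, drawn triple in the reactant, is drawn double in the product. C6-C4 drops to a single bond. The bromine stays on C1, and the ketone group with its tert-butyl group stays on C4.

Where do the structures come from? The saddle point and the minima on both sides were optimised once, and each of the other levels is a single energy evaluation on those structures. On the convention, the level is B3LYP-D3(BJ)/def2-SVP in the gas phase and the energies are given in electronic energy, unless something else is named; a barrier is counted from the separated molecules.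

How high is the barrier, and how much does the answer depend on the level named beside it? The shifts come before the barriers, beginning with the levels that carry the same functional name.

What does the Pople-type basis set without the dispersion term do? In the calculation, set against B3LYP-D3(BJ)/def2-SVP, B3LYP/6-31G(d)//B3LYP-D3(BJ)/def2-SVP raises the barrier, counted from the separated molecules, by 5.1 kcal/mol, both in electronic energy in the gas phase.

And the geometry's own basis set, again without the dispersion term? Here, set against B3LYP-D3(BJ)/def2-SVP, B3LYP/def2-SVP//B3LYP-D3(BJ)/def2-SVP raises the barrier, counted from the separated molecules, by 6.9 kcal/mol, both in electronic energy in the gas phase.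

What comes of keeping the dispersion term and taking the triple-zeta basis set? For this saddle point, set against B3LYP-D3(BJ)/def2-SVP, B3LYP-D3(BJ)/def2-TZVP//B3LYP-D3(BJ)/def2-SVP raises the barrier, counted from the separated molecules, by 2.5 kcal/mol, both in electronic energy in the gas phase.

Two levels with other functional names remain, both with the triple-zeta basis set. For one of them, set against B3LYP-D3(BJ)/def2-SVP, M06-2X/def2-TZVP//B3LYP-D3(BJ)/def2-SVP raises the barrier, counted from the separated molecules, by 7.9 kcal/mol, both in electronic energy in the gas phase. For the other, set against B3LYP-D3(BJ)/def2-SVP, ωB97X-D/def2-TZVP//B3LYP-D3(BJ)/def2-SVP raises the barrier, counted from the separated molecules, by 7.4 kcal/mol, both in electronic energy in the gas phase.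

Which barriers stand behind these shifts? Computed level by level, keeping the structures of the saddle point and of the minima on both sides as B3LYP-D3(BJ)/def2-SVP gave them, the barrier in electronic energy above the separated molecules in the gas phase is 1.4 kcal/mol at B3LYP-D3(BJ)/def2-SVP, 6.4 kcal/mol at B3LYP/6-31G(d), 8.3 kcal/mol at B3LYP/def2-SVP, 3.9 kcal/mol at B3LYP-D3(BJ)/def2-TZVP, 9.3 kcal/mol at M06-2X/def2-TZVP and 8.8 kcal/mol at ωB97X-D/def2-TZVP.

What does closing the two new bonds give back? The optimised structures yield a reaction energy of -50.4 kcal/mol in electronic energy between the separate, relaxed molecules of the two sides at B3LYP-D3(BJ)/def2-SVP in the gas phase. Without the dispersion term, the Pople-type basis set gives a reaction energy of -49.3 kcal/mol in electronic energy between the separate, relaxed molecules of the two sides at B3LYP/6-31G(d)//B3LYP-D3(BJ)/def2-SVP in the gas phase. The geometry's own basis set, likewise, leads to a reaction energy of -44.0 kcal/mol in electronic energy between the separate, relaxed molecules of the two sides at B3LYP/def2-SVP//B3LYP-D3(BJ)/def2-SVP in the gas phase. With the triple-zeta basis set, on the same geometries, comes a reaction energy of -46.6 kcal/mol in electronic energy between the separate, relaxed molecules of the two sides at B3LYP-D3(BJ)/def2-TZVP//B3LYP-D3(BJ)/def2-SVP in the gas phase. The remaining two levels supply a reaction energy of -53.4 kcal/mol in electronic energy between the separate, relaxed molecules of the two sides at M06-2X/def2-TZVP//B3LYP-D3(BJ)/def2-SVP in the gas phase and a reaction energy of -52.1 kcal/mol in electronic energy between the separate, relaxed molecules of the two sides at ωB97X-D/def2-TZVP//B3LYP-D3(BJ)/def2-SVP in the gas phase.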